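How high is the barrier for this step? Let us put the drawing on the board and read it before we touch any energy. `[Rh+2:3]<-1<-2<-3<-4(<-[n:6]5cnc(cc5-c5ccc(c(OC6CC6)[cH:4]5)Cl)C(O)=O)([O:1]C(=[O:5])C)<-[c]5(C)[c]4(C)[c-]1([c]3(C)[c]25C)C>>[Rh+2:3]<-1<-2<-3<-45(<-[n:6]6c(cc(C(=O)O)nc6)-c6ccc(Cl)c([c:4]56)OC5CC5)(<-[c]5(C)[c]1([c]2([c-]4(C)[c]53C)C)C)<-[O:1]=C(C)[OH:5]` Behind both geometries and energies stands OrbMol v2 (a neural network potential). We begin our reading at the metal. In the starting complex Rh3 carries pentamethylcyclopentadienyl and acetate, and N6 of a pyrimidine ring holds the metal as well. The acetate sits on Rh3 through O1, while its other oxygen, O5, hangs free. The step is a carbon-hydrogen cleavage at rhodium in which a bound carboxylate takes the hydrogen. The pyrimidine ring carries a carboxylic acid and a benzene ring, and on that benzene ring C4 stands between the carbon joined to the pyrimidine and the carbon bearing the cyclopropyloxy group, with chlorine next along. By the drawing, Rh3-C4 and H4-O5 form, and C4-H4 breaks. The complex is a cation with one charge, taken without a counterion. Opening the carboxylate chelate comes before this step and is not in the barrier.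

How far apart are the metal and C4 before the hydrogen moves? At the start C4 touches Rh3, though no bond is drawn. Rh3-C4 runs from 2.49 Å in the first minimum to 2.23 Å at the saddle and to 2.05 Å in the second minimum. How far has the hydrogen travelled at the saddle? C4-H4 is 1.09 Å in the first minimum and 1.33 Å at the saddle, and H4-O5 runs from 1.30 Å in the transition state to 0.98 Å in the second minimum. Does it travel in line between C4 and O5? The angle C4-H4-O5 measures 170° at the saddle. Do N6 and O1 stay on Rh3 throughout? Rh3-N6 is 2.11 Å at the saddle, against 2.12 Å in the first minimum and 2.10 Å in the second minimum, and Rh3-O1 measures 2.10 Å at the saddle, against 2.06 Å in the first minimum and 2.18 Å in the second minimum. What angles does the metal hold around C4? The angle O1-Rh3-C4 is 98° at the saddle point, and the angle N6-Rh3-C4 is 76° in the transition state and 78° in the second minimum.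

OrbMol v2 approximates ωB97M-V/def2-TZVPD; a small network taught at that level on similar steps corrected its electronic energies. Now we write the energies on the board. Counting starts at the starting form, in gas-phase electronic energy. Our path makes a climb of 7.9 kcal/mol to the saddle point. The path began from one starting conformer. The final form faces a return barrier of 14.4 kcal/mol. Counted from the start, the final form is 6.5 kcal/mol lower. Zero-point energy is not part of the electronic energies, and a hydrogen moves in this step. We draw the line around this single step. Only this step of the cycle was calculated.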